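`O=c1o[c:2](C(F)(F)F)[cH:1][cH:4][cH:3]1.FC(F)(F)[C:5]#[CH:9]>>O=C1O[C@@:2]2(C(F)(F)F)[CH:1]=[CH:4][C@@H:3]1[CH:9]=[C:5]2C(F)(F)F`

`O=c1o[c:2](C(F)(F)F)[cH:1][cH:4][cH:3]1.C[C:5]#[CH:9]>>C[C:5]1=[CH:9][C@H:3]2C(=O)O[C@:2]1(C(F)(F)F)[CH:1]=[CH:4]2`

As drawn, from left to right, either reaction is a Diels-Alder reaction of a 2-pyrone with an alkyne.

Both the trifluoromethyl member and the methyl member start from one pyrone, a six-membered ring of five carbons and one oxygen, with a carbonyl group on a carbon next to the ring oxygen. C2, the other ring carbon next to that oxygen, bears a trifluoromethyl group, and this group is present in both members. The ring carbons run from C2 through C1 and C4 to C3, which is bonded to the carbonyl carbon. Each alkyne is terminal: C9 carries a hydrogen and C5 carries the substituent. Two bonds form in each reaction, C3-C9 and C2-C5, and no bond breaks. C4-C1 rises to a double bond. C3-C4 drops to a single bond, and so does C1-C2. The triple bond C9-C5 becomes a double bond. The one group that is changed stands on C5, an atom that gains a bond: a trifluoromethyl group in the trifluoromethyl member, a methyl group in the methyl member. In each product C5 is bonded to C2, the carbon that bears the pyrone's trifluoromethyl group. Each product is a bridged bicyclic lactone with C2 and C3 as bridgeheads. Three bridges link them: the carbons C1 and C4, the carbons C5 and C9, and the ring oxygen with the carbonyl carbon.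

Every barrier below is an electronic energy in the gas phase; both members' barriers are counted from the separated molecules; each structure is the one optimised at B3LYP-D3(BJ)/def2-SVP, whatever the level of its energy; no lower barrier is named where the two lie within 1.0 kcal/mol. At M06-2X/def2-TZVP the calculation gives 23.6 kcal/mol for the trifluoromethyl member and 24.6 kcal/mol for the methyl member; with 1.0 kcal/mol between the two, the barriers are too close to call. The trifluoromethyl member's barrier stands at 23.0 kcal/mol and the methyl member's at 24.5 kcal/mol at ωB97M-V/def2-TZVP: the two lie 1.5 kcal/mol apart, and the trifluoromethyl member has the lower barrier. From M06-2X/def2-TZVP to ωB97M-V/def2-TZVP the trifluoromethyl member's barrier moves by -0.6 kcal/mol and the methyl member's by -0.1 kcal/mol; taken as the methyl member's barrier less the trifluoromethyl member's, the gap is +1.0 kcal/mol at M06-2X/def2-TZVP and +1.5 kcal/mol at ωB97M-V/def2-TZVP, a move of 0.5 kcal/mol. For the 533 pairs counted in this class, which 315 reactions make up, 0.5 kcal/mol is the median size of a barrier's move and 0.3 kcal/mol that of a gap's; eight of ten gaps move by 0.6 kcal/mol or less; among the 319 pairs with a called gap at M06-2X/def2-TZVP the order is the same at ωB97M-V/def2-TZVP for 273, the other way round for none and too close to call for 46; this pair is among those counted. If a further pair of this class is in question, what the gap is at M06-2X/def2-TZVP serves as the estimate at ωB97M-V/def2-TZVP, and 0.6 kcal/mol is what eight of ten keep within; a barrier by itself moves by 0.5 kcal/mol in the median, more than a gap (0.3 kcal/mol) but less than twice as far; these numbers leave aside how near either level comes to the truth. Worked on this pair: a move of 0.5 kcal/mol, within the 0.6 kcal/mol that eight of ten keep; and an order that cannot be called at M06-2X/def2-TZVP is called at ωB97M-V/def2-TZVP: the lower barrier is the trifluoromethyl member's.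

How often such an estimate holds was counted on some computed cases of the class; for further cases it may hold less often.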